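The furan `C=C/C=C/[c:4]1[cH:9][cH:8][cH:7]o1` carries a butadienyl arm on C4, one of the atoms that will gain a bond, and C7 on the other side of the ring oxygen bears only hydrogen. The aldehyde `[O:3]=[CH:1]CC(F)F` brings C1 and O3, with a methylene carbon on C1 and the difluoromethyl group beyond it. In the second member the aldehyde is `O=CCc1ncco1`, with the oxazol-2-yl group on that same methylene carbon. Drawn in full, the first member runs `C=C/C=C/[c:4]1o[cH:7][cH:8][cH:9]1.FC(F)C[CH:1]=[O:3]>>C=C/C=C/[C@:4]12O[C@H:7]([CH:8]=[CH:9]1)[O:3][C@@H:1]2CC(F)F`.

What must change in the bonds? Two bonds form, C4-C1 and C7-O3. C1-O3 drops to a single bond, C4-C9 and C8-C7 drop to single bonds, and C9-C8 rises to a double bond.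

Where does the varied group sit? It stands on neither C1 nor C4. One methylene carbon separates it from C1, and none of its own atoms gains a bond.

What should such a group do to the barrier? The forecaster reasoned that the two fluorines would pull density from the carbonyl through the methylene carbon and help C1 take up its bond to C4. The forecaster expected the saturated spacer to damp that pull. The forecaster judged that the oxazol-2-yl group would withdraw less strongly. The forecaster pictured its flat polarizable ring settling against the furan and its arm at the transition state, with dispersion as the gain. The forecaster expected that gain to outweigh the inductive pull of the fluorines. The forecaster concluded that the oxazol-2-yl member would have the lower barrier, and it guessed a size for the gap.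

The setting, unless another is named: electronic energy, ωB97M-V/def2-TZVP//B3LYP-D3(BJ)/def2-SVP, the gas phase, with a barrier measured from the separated molecules. The blind forecast that the oxazol-2-yl member would have the lower barrier holds: the barrier in electronic energy above the separated molecules at ωB97M-V/def2-TZVP//B3LYP-D3(BJ)/def2-SVP in the gas phase for the difluoromethyl member, 25.7 kcal/mol, is higher than that for the oxazol-2-yl member, 21.2 kcal/mol. On the size of the gap, the blind forecast of 1.5 kcal/mol for the gap by which the oxazol-2-yl member would lie below the other, both barriers taken in electronic energy above the separated molecules at ωB97M-V/def2-TZVP//B3LYP-D3(BJ)/def2-SVP in the gas phase, came out 3.0 kcal/mol too small.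

How do the two members stand directly against each other? Set member beside member, the barrier in electronic energy above the separated molecules at ωB97M-V/def2-TZVP//B3LYP-D3(BJ)/def2-SVP in the gas phase of the oxazol-2-yl member lies 4.5 kcal/mol below that of the difluoromethyl member.

Next come the transition states. In each member the reacting atoms form a ring of six atoms, and the shape is endo. C4-C1 forms at the carbon that carries the varied side chain, and C7-O3 forms at the oxygen on that carbon. By bond order is meant the Wiberg bond order in the IAO basis, by charge the IAO charge, at B3LYP-D3(BJ)/def2-SVP. Taking these two bonds and their four atoms, the two members are about the same in the share of its change in bond order that C4-C1 has made, the share of its change in bond order that C7-O3 has made, the charge on C4, the charge on C7, the charge on C1 and the charge on O3, all at the transition state.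

Where on the path does each transition state stand? The transition state is central in both members.

And where does each step end? The reaction energy in electronic energy between the separate, relaxed molecules of the two sides at ωB97M-V/def2-TZVP//B3LYP-D3(BJ)/def2-SVP in the gas phase for the oxazol-2-yl member, 1.9 kcal/mol, is lower than that for the difluoromethyl member, 3.3 kcal/mol.

One further pair of barriers remains. The barrier in electronic energy above the separated molecules at B3LYP-D3(BJ)/def2-SVP in the gas phase for the oxazol-2-yl member, 22.2 kcal/mol, is lower than that for the difluoromethyl member, 25.4 kcal/mol.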